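Start with what the drawing shows. In the diene `F[C:1]([CH:6]=[CH2:7])=[CH2:9]`, a fluorine sits on C1, an inner carbon of the four-carbon chain; C6 bears one hydrogen, and C7 and C9 are the methylene ends. In the partner `O=C1C=CC(=O)[CH:8]=[C:4]1F`, a six-membered ring with two carbonyl groups, C4 bears a fluorine and C8 a hydrogen, and each of the two stands next to a carbonyl carbon. The other ring double bond bears only hydrogens and takes no part.

Which bonds have to change to reach `O=C1C=CC(=O)[C@@H:8]2[CH2:9][C:1](F)=[CH:6][CH2:7][C@:4]12F`? C7-C4 forms and C9-C8 forms. C7-C6, C1-C9 and C4-C8 each drop to a single bond, while C6-C1 rises to a double bond. At the saddle point the reacting atoms form a ring of six atoms, and its shape is exo.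

How high is that saddle point, and how does the answer depend on the level that is asked? A convention has to be fixed before any energy means anything: unless something else is named, an energy here is an electronic energy at B3LYP-D3(BJ)/def2-SVP in the gas phase, and a barrier is counted from the separated molecules. All structures were optimised at that level, and every other level is a single point on them.

For the geometry's own level, the calculation finds a barrier of 13.3 kcal/mol in electronic energy above the separated molecules at B3LYP-D3(BJ)/def2-SVP in the gas phase. The step ends with a -43.7 kcal/mol reaction energy in electronic energy between the separate, relaxed molecules of the two sides at B3LYP-D3(BJ)/def2-SVP in the gas phase.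

What does the same functional say with its dispersion term left out? The answer is a barrier of 24.0 kcal/mol in electronic energy above the separated molecules at B3LYP/def2-SVP//B3LYP-D3(BJ)/def2-SVP in the gas phase. Stated as a shift, at B3LYP-D3(BJ)/def2-SVP, in electronic energy, the D3(BJ) dispersion term lowers the barrier, counted from the separated molecules, by 10.7 kcal/mol.

Next, what happens when only the basis set is exchanged? With the first alternative one obtains a barrier of 12.9 kcal/mol in electronic energy above the separated molecules at B3LYP-D3(BJ)/6-31G(d)//B3LYP-D3(BJ)/def2-SVP in the gas phase; set against B3LYP-D3(BJ)/def2-SVP, B3LYP-D3(BJ)/6-31G(d)//B3LYP-D3(BJ)/def2-SVP moves the barrier, counted from the separated molecules, by 0.4 kcal/mol, which counts as about the same, both in electronic energy in the gas phase. The triple-zeta single point yields a barrier of 16.5 kcal/mol in electronic energy above the separated molecules at B3LYP-D3(BJ)/def2-TZVP//B3LYP-D3(BJ)/def2-SVP in the gas phase, and set against B3LYP-D3(BJ)/def2-SVP, B3LYP-D3(BJ)/def2-TZVP//B3LYP-D3(BJ)/def2-SVP raises the barrier, counted from the separated molecules, by 3.2 kcal/mol, both in electronic energy in the gas phase. Its reaction energy comes out as a -35.4 kcal/mol reaction energy in electronic energy between the separate, relaxed molecules of the two sides at B3LYP-D3(BJ)/def2-TZVP//B3LYP-D3(BJ)/def2-SVP in the gas phase.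

Finally, what of another functional in the original basis set? Here the result is a barrier of 17.4 kcal/mol in electronic energy above the separated molecules at ωB97X-D/def2-SVP//B3LYP-D3(BJ)/def2-SVP in the gas phase. Set against B3LYP-D3(BJ)/def2-SVP, ωB97X-D/def2-SVP//B3LYP-D3(BJ)/def2-SVP raises the barrier, counted from the separated molecules, by 4.1 kcal/mol, both in electronic energy in the gas phase. Outside that comparison, ωB97M-V/def2-TZVP, which benchmarks usually find more accurate, gives this step a barrier of 19.5 kcal/mol and a reaction energy of -45.9 kcal/mol on the same geometries.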